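Start with the groups on the reacting atoms in `c1coc([C:7]#[CH:9])n1.C[S:4][OH:1]>>C[S@:4]([C:7](c1ncco1)=[CH2:9])=[O:1]`: the alkyne carbon C7 carries an oxazole ring, its partner C9 carries one hydrogen, and in the other molecule S4 carries a methyl group and O1, with H1 on O1. The step drawn here, read from left to right, is a syn addition of a sulfenic acid to an alkyne over five centres, giving the vinyl sulfoxide. What are the two molecules on the left? One is an ethynyl oxazole, and the other is methanesulfenic acid. The oxazole is a five-membered ring with one nitrogen and one oxygen. Where does the alkyne stand on that ring? On the ring carbon between the nitrogen and the oxygen. And on the right? You have one molecule, a sulfoxide whose sulfur S4 bears the methyl group, O1 and C7. Which bonds are new? C7-S4 forms, and C9-H1 forms at the terminal carbon. Which bond is gone? O1-H1 breaks, and H1 passes from O1 to C9. Between C7 and C9 the drawing has a triple bond on the left and a double bond on the right. Between sulfur and oxygen it has a single bond on the left and a double bond on the right. On the right, C9 is a methylene end with the former H1 as one of its two hydrogens, and C7 has three neighbours: the ring carbon, S4 and C9. Each reaction energy is taken between the separate, relaxed molecules of the two sides; both levels are run on one set of geometries, from B3LYP-D3(BJ)/def2-SVP; the energies are electronic, in the gas phase. At B3LYP-D3(BJ)/def2-SVP this step's reaction energy is -32.2 kcal/mol; at B3LYP-D3(BJ)/def2-TZVP it is -37.7 kcal/mol, a shift of -5.5 kcal/mol. Within the class, over 339 counted steps, shifts run from -6.6 kcal/mol to -4.5 kcal/mol in eight cases of ten, with a median of -6.0 kcal/mol; among those counted, this step lies inside that span. For a further step in this class, take 6.0 kcal/mol off its reaction energy at B3LYP-D3(BJ)/def2-SVP to estimate the one at B3LYP-D3(BJ)/def2-TZVP, usually to within 1.5 kcal/mol, as far as that span reaches from the median; that margin is on the change of level alone. For this step the rule yields -32.2 kcal/mol less 6.0 kcal/mol, that is -38.2 kcal/mol; the calculation at B3LYP-D3(BJ)/def2-TZVP has -37.7 kcal/mol, 0.5 kcal/mol away, inside the margin; the rule aside, 5.5 kcal/mol separates the value at B3LYP-D3(BJ)/def2-SVP from the value at B3LYP-D3(BJ)/def2-TZVP.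

How often such an estimate holds was counted on some computed cases of the class; for further cases it may hold less often.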